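`COC(=O)[C:3]1=[C:1](F)[C:10](=[O:6])[C:4](=[O:9])[O:7]1`

A methyl ester group sits on C3 and a fluorine atom on C1 in the reaction as drawn: `COC(=O)[C:3]1=[C:1](F)[C:10](=[O:6])[C:4](=[O:9])[O:7]1>>COC(=O)[C:3]([C:1](F)=[C:10]=[O:6])=[O:7].[C-:4]#[O+:9]`.

The step drawn here, read from left to right, is a loss of carbon monoxide from a furan-2,3-dione to an alpha-oxoketene.

What is the starting molecule? It holds a five-membered ring of C3, C1, C10, C4 and O7, with a double bond between C1 and C3. C10 and C4 are neighbouring carbonyl carbons, with O6 on C10 and O9 on C4. C4 is bonded to the ring oxygen O7.

Which bonds are lost? Two bonds break, O7-C4 and C4-C10. C4 and O9 leave the ring as carbon monoxide, drawn with a triple bond, a formal negative charge on C4 and a formal positive charge on O9.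

What do the remaining ring atoms become? They form an open chain. O7-C3 rises to a double bond, and C3 becomes a ketone carbon bonded to the ester carbonyl carbon. C1-C3 drops to a single bond. C10-C1 rises to a double bond, and C1, C10 and O6 make up the ketene unit.

Every barrier is taken from the reactant at its lowest located minimum; nothing was optimised in a solvent model: the gas-phase geometries are kept, and the energy in such a model is computed on them as they are; every barrier here is an electronic energy at B3LYP-D3(BJ)/def2-SVP. This step's barrier stands at 32.3 kcal/mol in the gas phase and at 33.9 kcal/mol in a conductor-like polarizable continuum model of toluene: a change of +1.6 kcal/mol. Looking at all 368 counted steps of this class, the shifts centre on a median of +1.7 kcal/mol, with eight of ten inside +0.9 kcal/mol to +2.0 kcal/mol; this step is one of the counted; it lies within that span. If a further step of this class is in question, to get the barrier in the conductor-like model of toluene, add 1.7 kcal/mol to the one in the gas phase, plus or minus 0.8 kcal/mol (so far does the span reach from its median); the margin is as wide as the shift scatters in the class and says nothing of a model's accuracy. Carried out on this step, the rule gives 32.3 kcal/mol plus 1.7 kcal/mol, that is 34.0 kcal/mol; in the conductor-like model of toluene the calculation finds 33.9 kcal/mol, so that 0.1 kcal/mol lies between the two, inside the margin; the barrier in the gas phase, left as it is, lies 1.6 kcal/mol from the value computed in the conductor-like model of toluene.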